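A: Seeing `O=S(c1ccc(cc1)OC)(=O)c1nc2c(cccc2cc1)/[CH:7]=[CH:6]/C(=O)NO.[CH:5]1C[CH:8]=[CH:2][CH:3]=1>>c1cc(ccc1OC)S(=O)(=O)c1nc2c(cc1)cccc2[C@@H:7]1[C@@H:6](C(NO)=O)[C@@H:5]2[CH:3]=[CH:2][C@H:8]1C2`, the forecaster thought of the cyclopentadiene adding across the double bond of the substrate.

B: What do the structures themselves say?

A: This is a Diels-Alder reaction. In the product C7 is bonded to C8 and C6 is bonded to C5. C7 carries the quinoline ring, and C6 carries the carbonyl group.

B: What did the forecaster make of those two groups?

A: The forecaster reasoned that the cyclopentadiene would supply electron density to the substrate. It reasoned that the carbonyl group on C6 polarized the double bond and made C7 the main electrophilic site. It argued that charge passing into C7 could collect on C6 and the carbonyl group. The forecaster expected C7-C8 to be the shorter of the two new bonds at the transition state.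

B: Did anything in the structures pull the other way?

A: The forecaster argued that the large quinoline ring on C7 would work against that imbalance. It expected only a moderate gap between the two lengths.

B: And how high did it think the barrier would be?

A: The forecaster reasoned from simple acrylic partners of the cyclopentadiene. It expected the substitution at C7 and the lost conjugation with the aryl ring to raise the barrier. It also expected the electron-withdrawing ring to offset part of that rise.

B: Now the calculation. What stands behind its numbers?

A: The origin of both energies and geometries is a neural network potential, OrbMol v2. The potential approximates ωB97M-V with def2-TZVPD. Geometries and energies both carry a correction from a small network trained on like steps at the potential's target DFT level. The zero is the complex of the two partners, in gas-phase electronic energy.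

B: How high is the step?

A: The step has a barrier that comes to 21.0 kcal/mol. The blind guess of 17.5 kcal/mol for the barrier proved 3.5 kcal/mol too low. The start is one located arrangement of the partners, in one conformer, which need not be the lowest.

B: And the energy of the product?

A: Here the computation finds a reaction energy that comes to -19.2 kcal/mol from one end of the path to the other.

B: Which bonds should we look at besides the two new ones?

A: In the reactants C7-C6, C8-C2 and C3-C5 are drawn as double bonds and C2-C3 as a single bond. In the product C2-C3 is the double bond and the other three are single. Charges and Wiberg bond orders were computed with GFN2-xTB.

B: What do the two new bonds show?

A: They show a C7-C8 bond order of 0.34 at the saddle point and a C6-C5 bond order of 0.30.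

B: And the four bonds of the old framework?

A: The three drawn double in the reactants show a C7-C6 bond order of 1.42, a C8-C2 bond order of 1.43 and a C3-C5 bond order of 1.46. The one drawn single shows a C2-C3 bond order of 1.41.

B: What do the new bonds measure in the product?

A: The optimised product has C7-C8 of length 1.57 Å at the path's end and a C6-C5 distance of 1.57 Å in the path's last minimum.

B: Now the distances at the transition state, one at a time.

A: On the quinoline side the optimised structure shows C7-C8 at 2.15 Å in the transition state. The guess of 2.19 Å for C7-C8 was 0.04 Å too long.

B: And on the carbonyl side?

A: That bond shows a C6-C5 separation of 2.25 Å in the transition structure. The forecast of 2.31 Å for C6-C5 lay 0.06 Å too long. The carbonyl group on the alkene lies away from the diene (exo), and the other approach is not told here.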